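On seeing `c1ccc(CC[C:6]#[CH:3])cc1.C[BH:4]C>>C[B:4](C)/[CH:3]=[CH:6]/CCc1ccccc1`, the forecaster reasoned that boron would act as the electrophile and would approach the triple bond. As drawn, from left to right, this step is a hydroboration of an alkyne by a free monomeric borane, boron and hydrogen adding to one side over four centres. Partner A is `[CH:3]#[C:6]CCc1ccccc1`, which bears C3 and C6, and partner B is `C[BH:4]C`, which bears B4 and H4.

The drawing fixes the atoms. C3 is the terminal carbon of the triple bond and carries one hydrogen. C6 is its internal neighbour and carries a chain of two methylene groups that ends in a phenyl ring. B4 carries two methyl groups and H4. On the right of the arrow, B4 stands on C3, the former H4 stands on C6, and the triple bond has become a double bond. B4 and the chain stand on opposite sides of that double bond, while B4 and H4 stand on the same side. C3-B4 and C6-H4 form, and B4-H4 breaks.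

The forecaster judged the two methyl groups on boron to be small. It reasoned that the phenyl ring should exert essentially no electronic influence, since two carbons separate it from the triple bond. The forecaster assumed that partner B would be a strong monomeric Lewis acid, so that the complex of the two partners should already be somewhat stabilised. The forecaster concluded that a real barrier should remain above that complex, since the transition state would have to distort the linear alkyne and partly break B4-H4. It inferred a figure for that barrier from these points. For the geometry, the forecaster expected the transition state to lie early on the path. It pictured C3-B4 as still stretched beyond its final length at that point, and it pictured C6-H4 as still long. It reasoned that B4-H4 should be only mildly elongated. It guessed a figure for each of the two forming bonds.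

The height of the step comes next. What follows is free energy (harmonic, 1 atm) at ωB97M-V/def2-TZVP on geometries from B3LYP-D3(BJ)/def2-SVP in the gas phase wherever nothing else is named, with each barrier counted from the complex of the two partners. For a continuum medium around the two partners, going from the gas phase to the SMD (solvation model based on density) continuum model of acetonitrile at B3LYP-D3(BJ)/def2-SVP, in electronic energy, moves the barrier, counted from the complex of the two partners, by 0.7 kcal/mol, which counts as about the same. Keeping the structures of the saddle point and of the minima on both sides as B3LYP-D3(BJ)/def2-SVP gave them, the barrier in free energy (harmonic, 1 atm) above the complex of the two partners in the gas phase is 7.2 kcal/mol at B3LYP-D3(BJ)/def2-SVP, 9.2 kcal/mol at M06-2X/def2-TZVP, 1.0 kcal/mol at PBE0-D3(BJ)/def2-SVP, 8.5 kcal/mol at ωB97X-D/6-311+G(d,p) and 8.0 kcal/mol at ωB97M-V/def2-TZVP. The blind forecast of 11.0 kcal/mol for the barrier in free energy (harmonic, 1 atm) above the complex of the two partners at ωB97M-V/def2-TZVP//B3LYP-D3(BJ)/def2-SVP in the gas phase lies 3.0 kcal/mol over the calculated value. Beyond the barrier lies the product, and the calculation gives a reaction energy in free energy (harmonic, 1 atm) between the minima at the two ends of the path at ωB97M-V/def2-TZVP//B3LYP-D3(BJ)/def2-SVP in the gas phase that comes to -42.2 kcal/mol.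

The geometry is the next question. For the carbon-boron bond, the optimised structures show C3-B4 at 1.56 Å at the product end of the path and C3-B4 at 1.75 Å at the transition state. The forecast of 1.90 Å for C3-B4 is 0.15 Å longer than the calculated value and counts as a hit. The hydrogen transfer pairs C6-H4 at 1.10 Å at the product end of the path with C6-H4 at 1.85 Å at the transition state. As regards this distance, the forecast of 1.60 Å for C6-H4 is 0.25 Å shorter than the calculated value. The bond that breaks shows B4-H4 at 1.22 Å at the reactant end of the path and B4-H4 at 1.25 Å at the transition state.

The structure between the two minima has a single imaginary frequency of 339i cm-1. Three figures describe that motion. C3-B4 makes up 11% of the stretching of the three forming and breaking bonds in the imaginary mode, C6-H4 makes up 88% of the stretching of the three forming and breaking bonds in the imaginary mode, and B4-H4 makes up 1% of the stretching of the three forming and breaking bonds in the imaginary mode.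

Electrons and bonds remain to be examined. Bond orders are Wiberg bond orders in the IAO basis and charges are IAO charges, at B3LYP-D3(BJ)/def2-SVP. Partner A has given up 0.26 e of charge at the transition state, and partner B has taken up 0.26 e of charge at the transition state. Boron itself shows 0.20 e on B4 at the reactant end of the path and 0.02 e on B4 at the transition state. The internal carbon shows 0.01 e on C6 at the reactant end of the path and 0.13 e on C6 at the transition state. The transition state carries C3-B4 with a bond order of 0.58, C6-H4 with a bond order of 0.12 and B4-H4 with a bond order of 0.76.

How far has each bond come? C3-B4 has made 51% of its change in bond order, C6-H4 has made 13% of its change in bond order, and B4-H4 has made 21% of its change in bond order. The three forming and breaking bonds have made 29% of their change in bond order on average. Along the path the bonds change in one stage, and along the path C3-B4 changes before C6-H4. For the position of this structure on the path, the blind forecast that the transition state would be early holds: this is an early transition state.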